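Look at the drawing with me: `Brc1ccc(cc1)S(=O)(c1ccc(cc1)-c1nnc2n1n[c:6]([O-:5])s2)=O.[CH3:1][Cl:2]>>c1c(S(=O)(c2ccc(cc2)-c2nnc3s[c:6](nn23)[O:5][CH3:1])=O)ccc(Br)c1.[Cl-:2]`. What sits on the reacting atoms? On the left, O5 carries the negative charge and is bonded to C6, a ring carbon that also bears a sulfur and a ring nitrogen. That ring is one of two fused five-membered rings. Elsewhere on them sits an aryl group with a sulfone, and the sulfone bears a bromophenyl ring. Call this anion the substrate. Its partner, the chloromethane, is simple: C1 is a methyl carbon bearing Cl2.

Which bonds have to change? O5-C1 forms and C1-Cl2 breaks. As drawn, the step is a halide displacement at carbon by an aryloxide.

What would you predict from the structures alone? The forecaster reasoned that the charge on O5 would be spread into the fused rings. It reasoned that the aryl sulfone group would add to that stabilization. The forecaster concluded that O5 should be a weak nucleophile. It expected the transition state to lie above the separated molecules in electronic energy. The forecaster assumed that bringing two molecules together would add a further cost in free energy. It expected the barrier to come from these two costs. The forecaster reasoned that the anion would give up much of its stabilization in forming a neutral ether and a bare chloride. It judged that the transition state should therefore be somewhat late. It expected C1-Cl2 to be stretched past its reactant length and O5-C1 to be at a distance typical of a weak nucleophile.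

Now compare the pictures. In the reactant you have C1-Cl2 measuring 1.80 Å at the reactant end of the path; the saddle point shows lengths of 1.84 Å for O5-C1 and 2.41 Å for C1-Cl2 in the transition structure. The product has O5-C1 at 1.46 Å at the product end. What of the two lengths at the transition state? The blind forecast of 1.93 Å for O5-C1 in the transition structure is 0.09 Å longer than the calculated value. The forecast of 2.17 Å for C1-Cl2 is 0.24 Å shorter than the calculated value.

How far have the bonds changed there? GFN2-xTB supplied charges and Wiberg bond orders. The computed structure shows O5-C1 with a bond order of 0.47 in the transition structure, beside C1-Cl2 with a bond order of 0.39. The ring side of O5 comes in too, with C6-O5 with a bond order of 1.41. Which partner gives the electrons? The substrate has given up charge at the transition state, and the chloromethane has taken up charge at the transition state.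

How high is the climb? Barriers start from the isolated molecules, in gas-phase free energy (low modes after Grimme, 1 atm and 298 K), if nothing else is said. Behind the structures and energies stands a neural network potential, OrbMol v2. The calculation arrives at a barrier that comes to 31.2 kcal/mol. The blind forecast of 18.0 kcal/mol for the barrier lies 13.2 kcal/mol under the calculated value. And the product side? It comes with a reaction energy of 35.5 kcal/mol between the separated, relaxed molecules of both sides. The barrier comes from one starting conformer. The potential imitates ωB97M-V with def2-TZVPD.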